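I read the drawing: `c1n(c([C:9](N(Cc2ccccc2)C)=[CH2:1])cc1)C.C[C:2](C)C>>c1cc(ccc1)CN([C:9]([CH2:1][C:2](C)(C)C)c1cccn1C)C`. I look at the three labelled carbons. C9 carries an amine nitrogen, and that nitrogen bears a methyl group and a benzyl group. C9 also carries a pyrrole ring with a methyl group on its nitrogen. C1 is the methylene carbon and carries two hydrogens. C2 is the radical carbon of the tert-butyl radical, with three methyl groups on it.

Now the bonds. C1-C2 forms. C1-C9 becomes single. In the product C9 has three neighbours: the amine nitrogen, the pyrrole ring and C1. The unpaired electron sits on C9 as drawn. What happens here is an addition of a carbon radical to the methylene end of a vinyl arene.

I fix my questions now. How close does C2 stand to C1 at the saddle point? How long is the old double bond in that same picture? I take them together.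

The optimised structure has C1-C2 of length 2.30 Å at the saddle, beside C1-C9 of length 1.37 Å at the saddle. I set that second bond against the drawn double bond. The computation shows C1-C9 at 1.34 Å at the path's start. And the side with the single bond? There I find a C1-C2 length of 1.55 Å at the path's product end, beside a C1-C9 separation of 1.50 Å at the product end of the path.

The geometry is done, so I turn to energy. For that, gas-phase free energy (Grimme's treatment of low modes, at 298 K and 1 atm) is meant, measured from the complex of the two partners. Behind both energies and geometries stands OrbMol v2, a neural network potential. How high is the climb to the transition state? The computation yields a 10.1 kcal/mol barrier. Where does the step finish? Computed, the step has a reaction energy of -19.5 kcal/mol, between the path's two minima. One arrangement and conformer of the partners was followed, and a lower one may exist. The potential approximates ωB97M-V with def2-TZVPD.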